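`[CH2:5]=[N+:8]=[N-:4].FC(F)(F)Oc1ccc([C:7]#[N:6])cc1`

Two new bonds have to be made here, C5-C7 and N4-N6, and you can find both in the reaction as drawn: `[CH2:5]=[N+:8]=[N-:4].FC(F)(F)Oc1ccc([C:7]#[N:6])cc1>>FC(F)(F)Oc1ccc([C:7]2=[N:6][N:4]=[N:8][CH2:5]2)cc1`. What stands on the left? Diazomethane, `[CH2:5]=[N+:8]=[N-:4]`, is a chain of three heavy atoms, C5, N8 and N4, with the formal positive charge on the central N8 and the formal negative charge on the terminal N4. Its partner, `[N:6]#[C:7]c1ccc(OC(F)(F)F)cc1`, is a benzonitrile: the cyano group, with C7 triple-bonded to N6, stands on a benzene ring, and a trifluoromethoxy group stands para to it on that ring. And on the right? The product, `FC(F)(F)Oc1ccc([C:7]2=[N:6][N:4]=[N:8][CH2:5]2)cc1`, has a ring of five atoms that runs from C7 through N6, N4, N8 and C5 back to C7, and the benzene ring stays attached to C7.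

The step drawn here, read from left to right, is a 1,3-dipolar cycloaddition of a diazo compound to a nitrile.

Now take the step bond by bond. Which atoms meet? The carbon end of the diazo compound, C5, meets the nitrile carbon C7, and C5-C7 is a new bond. The terminal nitrogen N4 meets the nitrile nitrogen N6, and N4-N6 is the other new bond. What has to give way? No bond breaks as drawn; what you see instead are changes of order. C5-N8 drops to a single bond. C7-N6 is triple on the left and double on the right. N8-N4 is drawn double on both sides, so the drawing alone tells you nothing about that bond.

What do the reacting atoms carry? C5 bears two hydrogens and no other group, so it is a plain methylene end, and it keeps both hydrogens in the product. N8, N4 and N6 bear neither hydrogen nor substituent. C7 is the one reacting atom with a substituent: it bears the benzene ring through a ring carbon. And the trifluoromethoxy group? It stands on the ring carbon para to that attachment, on no reacting atom and next to none.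

At the saddle point the reacting atoms C5, C7, N6, N4 and N8 form a ring of five atoms.

Counted from the complex of the two partners, the energies are electronic, at B3LYP-D3(BJ)/def2-SVP in the gas phase; how far a bond has come is measured by the share made of its change in Wiberg bond order from end to end of the path. 22.8 kcal/mol is the barrier, -9.4 kcal/mol the reaction energy. The saddle point in numbers: C5-C7 2.03 Å (bond order 0.43) and N4-N6 2.33 Å (bond order 0.26). At the saddle point the two forming bonds have come 33% of their way on the mean; its class, 53 steps computed alike, has a median of 33%, with eight of ten from 28% to 37%: this step lies inside that span. Of these steps the half with a reaction energy of -10.0 kcal/mol or under has its saddle points at a median of 31%, the other half at 36%: in this class the bonds have come less far at the saddle points of the more downhill steps; this step is of the less downhill half. Three classes, computed alike and ordered by their median reaction energies, each with that median and, behind it, the median of how far the bonds have come at its saddle points: 229 steps of the kind a 1,3-dipolar cycloaddition of a nitrone to an alkyne: -43.2 kcal/mol, 31%; 190 steps of the kind a propargyl Claisen-type [3,3]-sigmatropic rearrangement to an allene: -24.2 kcal/mol, 38%; this step's own class, 53 steps: -10.0 kcal/mol, 33%. Of every 100 steps of this step's class 55 have the bond in C5-C7's place further along at the saddle point, 0 the one in N4-N6's place, and in 45 the two are level or no call can be made; for this step no call can be made. A next step of this step's class has 5 points to allow for around the class's median: eight of ten or more of its steps keep within that; less far the more downhill that next step is.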